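Which end of the alkyne stands closer to the azide at the transition state of this step? The reaction as drawn is `c1cc(Cn2cc(nn2)C(Nc2ccc([C:4]#[CH:6])cc2)=O)ccc1.c1cc(ccc1F)C[N:8]=[N+:9]=[N-:1]>>c1c(C[n:8]2[n:9][n:1][c:4]([cH:6]2)-c2ccc(NC(c3nnn(Cc4ccccc4)c3)=O)cc2)ccc(F)c1`. In kind, the step is a cycloaddition of an azide to a terminal alkyne that gives the 1,4-triazole.

In the substrate, C6 carries the terminal hydrogen and C4 carries a para-substituted benzene ring, whose amide nitrogen links through a carbonyl group to a benzyl-substituted triazole. In the fluorobenzyl azide, N8 bears the methylene group of the fluorobenzyl unit, N9 is the central nitrogen with the formal positive charge, and N1 is the terminal nitrogen with the formal negative charge. C6-N8 and C4-N1 form, joining the hydrogen-bearing carbon to the substituted nitrogen and the aryl-bearing carbon to the terminal nitrogen. The product carries a second five-membered triazole ring. The origin of energies and geometries is the neural network potential OrbMol v2. The potential aims to copy ωB97M-V/def2-TZVPD. Energies and geometries both carry a correction from a small network trained on like steps at the potential's target DFT level.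

How far apart do the reacting atoms stand at the saddle point, and what has become of the alkyne triple bond and the nitrogen-nitrogen bonds of the azide? C4-N1 at the saddle point, 2.20 Å, is longer than C6-N8, 2.11 Å. For comparison, the computation yields C6-N8 of length 1.35 Å in the path's last minimum and C4-N1 at 1.36 Å at the path's end.

GFN2-xTB provided charges and Wiberg bond orders. The forming bonds show a C6-N8 bond order of 0.26 in the transition structure and a C4-N1 bond order of 0.24. The alkyne unit shows a C6-C4 bond order of 2.53. Along the azide chain stand an N8-N9 bond order of 1.46 and an N9-N1 bond order of 2.10.

Which partner gives up charge? The substrate has given up electron density at the transition state, and the fluorobenzyl azide has taken up electron density at the saddle point.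

How large is the barrier, and what is the energy of the step as a whole? The zero is the separated molecules, in gas-phase electronic energy. The calculation gives the step a barrier that comes to 19.7 kcal/mol. For the reaction as a whole there is a -75.2 kcal/mol reaction energy between the separated, relaxed molecules of the two sides. A single starting conformer underlies the barrier.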